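Which bonds change between which atoms when the two molecules below combine, and what stands at those atoms? In `O=C1CC[N+:9](=[CH2:3])[N-:7]1`, a five-membered ring holds two adjacent nitrogens: N9, with the formal positive charge, carries the exocyclic methylene carbon C3 by a double bond, and N7, with the formal negative charge, is bonded to the carbonyl carbon of the ring. In `C[C:5]#[C:8]CC#N`, the triple bond joins C5, which bears a methyl group, to C8, which bears a cyanomethyl group. The product as drawn is `C[C:5]1=[C:8](CC#N)[CH2:3][N:9]2CCC(=O)[N:7]21`. The step drawn here, read from left to right, is a 1,3-dipolar cycloaddition of an azomethine imine to an alkyne. Two bonds form: C3-C8 joins the methylene carbon to the alkyne carbon bearing the cyanomethyl group, and N7-C5 joins the negatively charged nitrogen to the alkyne carbon bearing the methyl group. C3-N9 drops to a single bond. C8-C5, drawn triple in the alkyne, is drawn double in the product. N7 and N9 bear no formal charge in the product. The product has a second five-membered ring, which shares the bond between the two nitrogens with the original ring. Every structure stays as optimised in the gas phase; a solvent model changes the energy alone; one level serves throughout, B3LYP-D3(BJ)/def2-SVP, and the energies are electronic; barriers are heights above the separated molecules. For this step a barrier of 10.3 kcal/mol in a conductor-like polarizable continuum model of acetonitrile stands beside one of 10.1 kcal/mol in the SMD (solvation model based on density) continuum model of acetonitrile: the change of model shifts the barrier by -0.2 kcal/mol. In the class as counted, 207 steps, this change of model moves the barrier by -0.7 kcal/mol in the median; -1.3 kcal/mol to -0.3 kcal/mol covers eight of ten steps; this step is one of the counted; it lies above that span. When a further step of the class is taken up, the barrier in the conductor-like model of acetonitrile less 0.7 kcal/mol serves as the estimate of the one in the SMD model of acetonitrile; the margin on that is 0.6 kcal/mol, the farthest that the span runs from its median; such a margin leaves each model's own error aside; the margin of this class is larger than half of its median shift (0.6 kcal/mol against 0.7 kcal/mol): in eight of ten counted steps the barrier shifts the same way, by -1.3 kcal/mol at one end and -0.3 kcal/mol at the other. Carried out on this step, the rule gives 10.3 kcal/mol less 0.7 kcal/mol, that is 9.6 kcal/mol; the barrier computed in the SMD model of acetonitrile is 10.1 kcal/mol, a distance of 0.5 kcal/mol, inside the margin; the barrier in the conductor-like model of acetonitrile, left as it is, lies 0.2 kcal/mol from the value computed in the SMD model of acetonitrile: nearer than the rule's estimate; the margin goes by the span's longer side, so a step past the end that lies nearer the median may still be inside it.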